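What sits on the reacting atoms? The alkene is `COC(=O)O[CH:9]=[C:6](C)C`. Its double bond joins C9 and C6. C9 carries one hydrogen and the oxygen of a methyl carbonate group, and C6 carries two methyl groups. The other molecule is nitrous oxide, `[N-:2]=[N+:3]=[O:7]`, a chain of three atoms. N2 stands at one end with a formal negative charge, N3 in the middle with a formal positive charge, and O7 at the other end.

Which bonds can form between them? The two ends of the chain can meet the two alkene carbons in two ways. One way is drawn as `[N-:2]=[N+:3]=[O:7].COC(=O)O[CH:9]=[C:6](C)C>>COC(=O)O[C@H:9]1[N:2]=[N:3][O:7][C:6]1(C)C`: O7-C6 forms and N2-C9 forms, and the ring closes to `COC(=O)O[C@H]1N=NOC1(C)C`. This is the path with the methyl-bearing carbon at oxygen. The other way is drawn as `[N-:2]=[N+:3]=[O:7].COC(=O)O[CH:9]=[C:6](C)C>>COC(=O)O[C@H:9]1[O:7][N:3]=[N:2][C:6]1(C)C`: O7-C9 forms and N2-C6 forms, and the ring closes to `COC(=O)O[C@H:9]1[O:7][N:3]=[N:2][C:6]1(C)C`. This is the path with the methyl-bearing carbon at nitrogen. Each product is a ring of five atoms holding C6, C9, N2, N3 and O7. On each path C6-C9 drops to a single bond, and O7-N3 drops to a single bond.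

Which of the two should have the lower barrier, judging from the structures alone? The forecaster reasoned that the carbonate oxygen on C9 would push electron density onto C6. It reasoned, mistakenly, that the two methyl groups would reinforce this polarization; in fact they push electron density toward C9 and so oppose it. The forecaster thought that C6 would be the nucleophilic carbon and C9 the electrophilic one. It reasoned that nitrous oxide would be polarized with O7 as its electrophilic end and N2 as its nucleophilic end, which is probably mistaken: in the usual picture the end nitrogen is electrophilic and the oxygen nucleophilic. From its own premises, the forecaster argued that the best match would pair C6 with O7 and C9 with N2. On the same premises, it reasoned that the other pairing would set nucleophile against nucleophile and would need a less polarized transition state higher up. The forecaster expected that the methyl-bearing carbon at oxygen path would have the lower barrier.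

The setting, unless another is named: electronic energy, ωB97M-V/def2-TZVP//B3LYP-D3(BJ)/def2-SVP, the gas phase, with a barrier measured from the separated molecules. The blind forecast that the methyl-bearing carbon at oxygen path would have the lower barrier does not hold: the barrier in electronic energy above the separated molecules at ωB97M-V/def2-TZVP//B3LYP-D3(BJ)/def2-SVP in the gas phase on the methyl-bearing carbon at nitrogen path, 29.6 kcal/mol, and that on the methyl-bearing carbon at oxygen path, 30.2 kcal/mol, are about the same.

What do the saddle points look like? The bond orders are of Wiberg's kind, in the IAO basis, at B3LYP-D3(BJ)/def2-SVP. In both transition states the reacting atoms form a ring of five atoms. The path to `COC(=O)O[C@H:9]1[N:2]=[N:3][O:7][C:6]1(C)C` shows O7-C6 at 2.12 Å and N2-C9 at 2.02 Å at the transition state of the methyl-bearing carbon at oxygen path. O7-C6 has covered 34% of the way to its product bond order, and N2-C9 has covered 44% of the way to its product bond order.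

And the path to the other ring? Its saddle point has O7-C9 at 2.12 Å and N2-C6 at 2.01 Å at the transition state of the methyl-bearing carbon at nitrogen path. O7-C9 has covered 31% of the way to its product bond order, and N2-C6 has covered 46% of the way to its product bond order. Where do these structures lie along their paths? The transition state is early in both paths.

How far apart are the two saddle points in energy? The barrier in electronic energy above the separated molecules at ωB97M-V/def2-TZVP//B3LYP-D3(BJ)/def2-SVP in the gas phase of the methyl-bearing carbon at oxygen path and that of the methyl-bearing carbon at nitrogen path lie 0.6 kcal/mol apart, which counts as about the same. Can a single path be named from this gap? The methyl-bearing carbon at nitrogen path and the methyl-bearing carbon at oxygen path lie too close to name a winner.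

What of the two rings themselves, once closed? Each product is set against the same two starting molecules. The reaction energy in electronic energy between the separate, relaxed molecules of the two sides at ωB97M-V/def2-TZVP//B3LYP-D3(BJ)/def2-SVP in the gas phase on the methyl-bearing carbon at nitrogen path, -17.4 kcal/mol, is lower than that on the methyl-bearing carbon at oxygen path, -13.6 kcal/mol.

One further pair of barriers comes with the geometries themselves. The barrier in electronic energy above the separated molecules at B3LYP-D3(BJ)/def2-SVP in the gas phase on the methyl-bearing carbon at nitrogen path, 24.2 kcal/mol, and that on the methyl-bearing carbon at oxygen path, 24.9 kcal/mol, are about the same.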